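How high is the barrier for `O=[N+]([O-])/[CH:3]=[CH:6]/[CH:4]=[CH2:2].c1cncc(C[CH:5]=[O:7])c1>>O=[N+]([O-])[C@H:3]1[CH:6]=[CH:4][CH2:2][C@H:5](Cc2cccnc2)[O:7]1`, and what does its transition state look like?

The first thing the forecaster thought was that the nitro group would pull electron density out of the chain of four carbons. Let me show you what it was looking at, because everything else grows from that drawing. As drawn, from left to right, this step is a hetero-Diels-Alder reaction of a diene with a heterodienophile. Partner A is `[CH2:2]=[CH:4]/[CH:6]=[CH:3]/[N+](=O)[O-]`, which bears C2, C3, C4 and C6, and partner B is `[O:7]=[CH:5]Cc1cccnc1`, which bears C5 and O7. In partner A, C2 is the terminal methylene carbon joined to C4, C4 is joined to C6, and C6 is joined to C3, which carries the nitro group. In partner B, C5 is the aldehyde carbon, O7 is its oxygen, and a methylene group ties C5 to the pyridine ring. Two bonds form, C2-C5 and C3-O7, so a ring of six atoms closes. In that ring C4-C6 rises to a double bond, while C2-C4, C6-C3 and C5-O7 each drop to a single bond.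

Now follow the reasoning from that drawing, one step at a time. The forecaster reasoned that C3 would carry a partial positive charge and would invite attack by the carbonyl oxygen, but here it mistook C3 for the electrophilic end of the diene, a role that the nitro group gives to the far carbon, C2. It thought that C5 would be the electrophilic end of the aldehyde and would pair with the terminal C2. The forecaster pictured C2-C5 as the stronger of the two interactions. It expected that bond to be the further advanced, with the C3-O7 contact noticeably longer. For the energy, the forecaster argued that the carbonyl oxygen would be a weak nucleophile and that the carbon-oxygen double bond would be strong. It reasoned that polarization alone would give no low barrier, and it expected the nitro group to lower the climb somewhat. The forecaster judged these effects together and named a figure for the barrier. It concluded that both forming bonds would still be long and that the diene would be only partly changed. The forecaster judged that such a saddle point would be central.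

Now let us open the calculation and go through the same questions in the same spirit. Its path is the exo one, and the reacting atoms form a ring of six atoms. Take the carbon-carbon contact to begin with. The calculation puts it at a C2-C5 distance of 2.07 Å at the transition state. The forecast of 2.08 Å for C2-C5 proved 0.01 Å too long, which counts as a hit. Then look across the ring to the oxygen, where the saddle point has a C3-O7 distance of 1.96 Å. The forecast of 2.40 Å for C3-O7 proved 0.44 Å too long. For comparison, the finished ring carries a C2-C5 distance of 1.53 Å at the product end of the path and a C3-O7 distance of 1.37 Å.

Lengths are one measure, and bond orders are another. Bond orders are Wiberg bond orders in the IAO basis and charges are IAO charges, at B3LYP-D3(BJ)/def2-SVP. The two new contacts show a C2-C5 bond order of 0.46 at the transition state and a C3-O7 bond order of 0.39. Around the ring, the chain of partner A has a C4-C6 bond order of 1.43, a C2-C4 bond order of 1.42 and a C6-C3 bond order of 1.41. The carbonyl bond stands with a C5-O7 bond order of 1.42. C2-C5 stands at 46% of its change in bond order, and C3-O7 stands at 37% of its change in bond order. The two forming bonds have made 42% of their change in bond order on average. The blind forecast that the transition state would be central holds: the saddle point is central. The path has a single stage.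

Next, treat each partner as a whole molecule. Partner A has given up 0.14 e of charge at the transition state, and partner B has taken up 0.14 e of charge at the transition state.

That leaves the energies, so we must fix what they mean before using them. The setting, unless another is named: electronic energy with zero-point energy, ωB97M-V/def2-TZVP//B3LYP-D3(BJ)/def2-SVP, the gas phase, with a barrier measured from the separated molecules. Closing the ring comes with a reaction energy of -27.7 kcal/mol in electronic energy with zero-point energy between the separate, relaxed molecules of the two sides at ωB97M-V/def2-TZVP//B3LYP-D3(BJ)/def2-SVP in the gas phase. What does it cost to reach the saddle point? Split the climb into its parts and you can see each partner's share. The 27.5 kcal/mol of electronic energy to distort partner A, the 14.0 kcal/mol of electronic energy to distort partner B and the electronic interaction energy of -18.6 kcal/mol between them add up to the barrier of 22.9 kcal/mol in electronic energy above the separated molecules at B3LYP-D3(BJ)/def2-SVP in the gas phase. What does a surrounding medium do to that climb? Going from the gas phase to the SMD (solvation model based on density) continuum model of toluene at B3LYP-D3(BJ)/def2-SVP, in electronic energy, raises the barrier, counted from the separated molecules, by 1.4 kcal/mol. Going from the gas phase to the SMD (solvation model based on density) continuum model of acetonitrile at B3LYP-D3(BJ)/def2-SVP, in electronic energy, raises the barrier, counted from the separated molecules, by 1.3 kcal/mol. Finally, how high is the barrier across the levels of theory? With the saddle point and the minima on both sides kept as optimised at B3LYP-D3(BJ)/def2-SVP, the barrier in electronic energy with zero-point energy above the separated molecules in the gas phase comes to 24.9 kcal/mol at B3LYP-D3(BJ)/def2-SVP, 33.1 kcal/mol at B3LYP/6-31G(d), 31.1 kcal/mol at M06-2X/def2-TZVP, 26.6 kcal/mol at PBE0-D3(BJ)/def2-TZVP and 30.9 kcal/mol at ωB97M-V/def2-TZVP. The blind forecast of 19.0 kcal/mol for the barrier in electronic energy with zero-point energy above the separated molecules at ωB97M-V/def2-TZVP//B3LYP-D3(BJ)/def2-SVP in the gas phase proved 11.9 kcal/mol too low.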